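The question: for the step `c1cccc([C@H](N(c2ncnc3c2c(-c2cccc(c2)O)cn3C)[C:7]([O:5][C:8]([CH3:4])(C)C)=[O:1])CO)c1>>[O:5]=[C:7]([OH:1])N([C@@H](c1ccccc1)CO)c1ncnc2c1c(-c1cccc(O)c1)cn2C.[CH2:4]=[C:8](C)C`, how high is the barrier, and how long are O1-H4 and O5-C8 at the saddle point?

The forecaster could see the drawn structures and the bonds that change, and it could see no number from the calculation. In the reactant, C7 is the carbonyl carbon of the carbamate, with O1 as its doubly bonded oxygen and O5 as its singly bonded oxygen. O5 is bonded to C8, the central carbon of the tert-butyl group. C4 is one of the methyl carbons on C8 and carries H4. The nitrogen on C7 also bears the fused ring system and the stereogenic carbon with its phenyl and hydroxymethyl groups. In the products, O1 carries the former H4, and C8 and C4 belong to isobutene. One bond forms, O1-H4, and two break, O5-C8 and C4-H4. C7-O1 becomes a single bond, C7-O5 turns into a double bond, and C8-C4 becomes a double bond.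

The reaction is a loss of isobutene from a tert-butyl carbamate.

The forecaster reasoned that C8, as a tertiary carbon, would stabilise positive charge well. It expected O5-C8 to stretch far in advance of the proton transfer, close to the point of heterolysis. The forecaster pictured a tight ion pair at the saddle point, with a tert-butyl cation handing a proton to O1. H4 should sit near the centre between C4 and O1. For the barrier, the forecaster judged that the ring on nitrogen would reduce donation into the carbonyl group and would also make the carbamate a better leaving group. The forecaster concluded that these effects would largely cancel. The forecaster argued that the gas phase would offer nothing to stabilise the charge separation, and that this would weigh on the barrier.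

The energies come next. Both energies and geometries stem from a neural network potential named OrbMol v2. The potential was built to copy ωB97M-V with def2-TZVPD. A small network taught on like steps at the potential's target DFT level adjusted the electronic energies and left the geometries unchanged. Barriers start from the minimum at the start of the path, as gas-phase electronic energy. This step carries an energy change of 11.9 kcal/mol, between the minima at either end, the products lying together as one complex. The climb comes out as a 41.8 kcal/mol barrier. The blind guess of 39.0 kcal/mol for the barrier ended up 2.8 kcal/mol too low. The barrier belongs to one initial conformer.

Now the bonds themselves. The Wiberg bond orders are those of GFN2-xTB. Around H4 the computed structure has an O1-H4 bond order of 0.29 in the transition structure and a C4-H4 bond order of 0.53. The tert-butyl carbon C8 shows an O5-C8 bond order of 0.21 and a C8-C4 bond order of 1.37. The carbonyl carbon C7 carries a C7-O1 bond order of 1.35 and a C7-O5 bond order of 1.41.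

The lengths complete the answer. The methyl carbon C4 shows C4-H4 measuring 1.09 Å at the reactant end of the path and C4-H4 measuring 1.26 Å at the saddle point. The computed geometries give O5-C8 measuring 1.46 Å at the start of the path and O5-C8 measuring 2.18 Å in the transition state. The forecast of 2.40 Å for O5-C8 ended up 0.22 Å too long. For the oxygen that receives H4, the computation shows O1-H4 measuring 0.98 Å at the product end and O1-H4 measuring 1.39 Å at the saddle. The guess of 1.30 Å for O1-H4 ended up 0.09 Å too short. Electronic energies contain no zero-point energy, and a hydrogen moves in this step.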